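`C=[C:9]([C:5](=O)[O:8]O)[NH:2]C`

C9 carries a methylene end and the methylamino nitrogen N2, and it is bonded to the carbonyl carbon C5, which also holds the peroxy oxygen O8, as drawn in `C=[C:9]([C:5](=O)[O:8]O)[NH:2]C`. In `C=[C:9]([O:8]O)[C:5](=O)[NH:2]C` the two groups have changed places: O8 sits on C9 and N2 sits on C5. Both drawings keep the methylene end on C9, the carbonyl oxygen on C5, the methyl group on N2 and the outer peroxy oxygen on O8. C5-N2 and C9-O8 are the two bonds that form, and C5-O8 and N2-C9 are the two that break. At the transition state the reacting atoms form a ring of four atoms.

From these structures alone the forecaster reasoned that two opposed shifts across the carbon-carbon bond would be costly. It reasoned that the migrating groups would have to pass through bridged positions. The forecaster expected the lone pair on N2 to attack the carbonyl carbon C5 as the natural opening move. O8 would then swing across to C9 and N2 would leave C9 only as that oxygen arrived. The forecaster concluded that C5-N2 would change earlier than N2-C9. It expected a path in two stages, with a hidden bridged stage behind the single transition state. The forecaster judged that this transition state would be central.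

Now the calculation: from here on, barriers are counted from the minimum at the reactant end of the path; unless something else is named they are given in electronic energy, in the gas phase, at B3LYP-D3(BJ)/def2-SVP. Bond orders are Wiberg bond orders in the IAO basis.

The atoms to watch are N2 and C5: at 25% of the stretch of the path in which the bonds change the electronic energy at B3LYP-D3(BJ)/def2-SVP in the gas phase is 68.7 kcal/mol above the minimum at the reactant end of the path, with C5-N2 at 1.67 Å (bond order 0.51), C9-O8 at 2.36 Å (0.03), C5-O8 at 1.41 Å (0.90), N2-C9 at 1.62 Å (0.85).

Where on the way does the transition state lie? The transition state comes at 56% of the stretch of the path in which the bonds change. The blind forecast that the transition state would be central holds: the four forming and breaking bonds have made 51% of their change in bond order at the transition state, on average: by that measure (under 40% early, over 60% late) it is central; where it lies on the way, in per cent of the stretch, is another measure.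

How high is the barrier? The calculation gives a barrier in electronic energy above the minimum at the reactant end of the path at ωB97M-V/def2-TZVP//B3LYP-D3(BJ)/def2-SVP in the gas phase that comes to 97.3 kcal/mol. Beside it stands a barrier in electronic energy above the minimum at the reactant end of the path at B3LYP-D3(BJ)/def2-SVP in the gas phase that comes to 94.5 kcal/mol. The blind forecast of 42.0 kcal/mol for the barrier in electronic energy above the minimum at the reactant end of the path at B3LYP-D3(BJ)/def2-SVP in the gas phase came out 52.5 kcal/mol too low.

Do the bonds change together or one after the other? Along the path C5-N2 changes before C9-O8. Along the path N2-C9 changes before C5-O8. The blind forecast that C5-N2 would change before N2-C9 along the path has the numbers leaning in its favour: the bond orders at the early point above put C5-N2 ahead, though the lead is not large enough on every measure for a firm call. As for the shape of the path, the forecast that the path would run in two stages does not hold: the path has a single stage.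

The atoms to look at now are O8 and C9: at 98% of the stretch of the path in which the bonds change the electronic energy at B3LYP-D3(BJ)/def2-SVP in the gas phase is 38.6 kcal/mol above the minimum at the reactant end of the path, with C5-N2 at 1.35 Å (bond order 1.25), C9-O8 at 1.61 Å (0.87), C5-O8 at 2.14 Å (0.07), N2-C9 at 2.37 Å (0.01).

The point at 98% of that stretch is not the path's end: its energy stands 40.7 kcal/mol above the minimum at the product end of the path. The reaction as drawn has a -2.1 kcal/mol reaction energy in electronic energy between the minima at the two ends of the path at B3LYP-D3(BJ)/def2-SVP in the gas phase.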